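Bonds to make and break, for my own later reference, in `CC(C)/[CH:4]=[S+:9]/[O-:2].Fc1cc(F)cc([C:8]#[CH:1])c1>>CC(C)[C@H:4]1[S:9][O:2][CH:1]=[C:8]1c1cc(F)cc(F)c1`: C4-C8 and O2-C1 are the two that form. C4-S9 drops to a single bond, and C8-C1 goes from the triple bond of the alkyne to the double bond of the ring. On the left, C4 carries the isopropyl group and one hydrogen and is double-bonded to S9, which bears a formal plus charge; O2 sits on S9 and bears the formal minus charge. In the alkyne, C1 is the terminal carbon with its hydrogen, and C8 carries the benzene ring with its two fluorines. The new bonds therefore tie C4 to the carbon bearing that ring and O2 to the terminal carbon. On the right, the atoms C4, S9, O2, C1 and C8 make up a five-membered ring, and the formal charges are gone.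

The step drawn here, read from left to right, is a 1,3-dipolar cycloaddition of a sulfine (a thiocarbonyl oxide) to an alkyne.

At the saddle point, the reacting atoms form a ring of five atoms. That saddle point and the minima on both sides were optimised at B3LYP-D3(BJ)/def2-SVP, and every other level here is a single point on those geometries.

Questions to keep in view: what happens to the barrier when only the basis set changes? What happens when only the functional changes? What happens when both change? How high is the barrier at each level, and where do the two sides of the step lie relative to each other?

Note to self on conventions: unless something else is named, an energy here is an electronic energy at B3LYP-D3(BJ)/def2-SVP in the gas phase, and a barrier is counted from the separated molecules.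

Shifts come first, starting with the change of basis set alone: going from B3LYP-D3(BJ)/def2-SVP to B3LYP-D3(BJ)/def2-TZVP//B3LYP-D3(BJ)/def2-SVP, in electronic energy in the gas phase, raises the barrier, counted from the separated molecules, by 8.9 kcal/mol. Now the basis set stays and the functional changes: going from B3LYP-D3(BJ)/def2-SVP to PBE0-D3(BJ)/def2-SVP//B3LYP-D3(BJ)/def2-SVP, in electronic energy in the gas phase, moves the barrier, counted from the separated molecules, by 0.8 kcal/mol, which counts as about the same. Two levels remain, and each differs from the geometry's own level in both functional and basis set. For the first of them, going from B3LYP-D3(BJ)/def2-SVP to ωB97M-V/def2-TZVP//B3LYP-D3(BJ)/def2-SVP, in electronic energy in the gas phase, raises the barrier, counted from the separated molecules, by 11.4 kcal/mol. For the second, going from B3LYP-D3(BJ)/def2-SVP to ωB97X-D/def2-TZVP//B3LYP-D3(BJ)/def2-SVP, in electronic energy in the gas phase, raises the barrier, counted from the separated molecules, by 13.9 kcal/mol.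

Back to the heights themselves, in the same order of levels, with the geometry's own level in front: on the geometries optimised at B3LYP-D3(BJ)/def2-SVP, the saddle point's and those of the minima on both sides, the barrier in electronic energy above the separated molecules in the gas phase comes to 8.9 kcal/mol at B3LYP-D3(BJ)/def2-SVP, 17.8 kcal/mol at B3LYP-D3(BJ)/def2-TZVP, 8.1 kcal/mol at PBE0-D3(BJ)/def2-SVP, 20.3 kcal/mol at ωB97M-V/def2-TZVP and 22.8 kcal/mol at ωB97X-D/def2-TZVP.

Last question: the two sides of the step, the product ring against the two starting molecules. The geometry's own level places the step at a -66.9 kcal/mol reaction energy in electronic energy between the separate, relaxed molecules of the two sides at B3LYP-D3(BJ)/def2-SVP in the gas phase. Changing the basis set alone brings a -46.9 kcal/mol reaction energy in electronic energy between the separate, relaxed molecules of the two sides at B3LYP-D3(BJ)/def2-TZVP//B3LYP-D3(BJ)/def2-SVP in the gas phase. Changing the functional alone brings a -74.4 kcal/mol reaction energy in electronic energy between the separate, relaxed molecules of the two sides at PBE0-D3(BJ)/def2-SVP//B3LYP-D3(BJ)/def2-SVP in the gas phase. The two levels that change both bring, in the same order, a -53.4 kcal/mol reaction energy in electronic energy between the separate, relaxed molecules of the two sides at ωB97M-V/def2-TZVP//B3LYP-D3(BJ)/def2-SVP in the gas phase and a -51.3 kcal/mol reaction energy in electronic energy between the separate, relaxed molecules of the two sides at ωB97X-D/def2-TZVP//B3LYP-D3(BJ)/def2-SVP in the gas phase.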